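The question: which bonds change in `N#C[C:6]1=[C:8](C#N)[C@@:3]2(C=O)[CH:10]=[CH:1][C@@H:11]1[CH2:7][CH2:9]2>>N#C[c:6]1[c:8](C#N)[c:3](C=O)[cH:10][cH:1][cH:11]1.[CH2:7]=[CH2:9]`, and what barrier does the calculation assign to this step?

As drawn, from left to right, this step is a retro-Diels-Alder loss of an alkene from a bicyclooctadiene to an arene.

The formyl group sits on C3, a bridgehead carbon joined to C8, C10 and C9. A cyano group stands on C8 and another on C6, the two carbons of the alkene bridge next to C3. C11, the other bridgehead, carries one hydrogen and is joined to C6, C1 and C7. C10 and C1 form the second alkene bridge, with one hydrogen on each, and the methylene carbons C7 and C9 form the saturated bridge. Two bonds break: C3-C9 and C11-C7. The two methylene carbons leave as ethene, `[CH2:7]=[CH2:9]`, in which C7-C9 rises to a double bond. The six remaining ring carbons, C3, C8, C6, C11, C1 and C10, make up the arene `N#C[c:6]1[cH:11][cH:1][cH:10][c:3](C=O)[c:8]1C#N`. C3-C8, C3-C10, C6-C11 and C11-C1, drawn single in the reactant, gain double-bond character in that ring. C8-C6 and C1-C10, drawn double in the reactant, become ring bonds of the arene.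

Barriers are told in electronic energy, at B3LYP-D3(BJ)/def2-SVP; every structure stays as optimised in the gas phase; a solvent model changes the energy alone; as its zero a barrier has the reactant at its lowest located minimum. In the gas phase this step's barrier is 26.5 kcal/mol; in a conductor-like polarizable continuum model of acetonitrile it is 25.5 kcal/mol: the change of medium shifts the barrier by -1.0 kcal/mol. In the class as counted, 158 steps, the shift of the barrier has -0.7 kcal/mol as its median and -1.2 kcal/mol to -0.1 kcal/mol as the span of eight in ten; this step belongs to those counted and lies within that span. For a further step that belongs to this class, the estimate of the barrier in the conductor-like model of acetonitrile is the value in the gas phase less 0.7 kcal/mol, plus or minus 0.6 kcal/mol, the farthest that the span runs from its median; the margin tells how well the one medium's barrier can stand in for the other's, nothing on the continuum model's accuracy; the margin of this class is larger than half of its median shift (0.6 kcal/mol against 0.7 kcal/mol): in eight of ten counted steps the barrier shifts the same way, by -1.2 kcal/mol at one end and -0.1 kcal/mol at the other. With this step's own numbers the rule reads 26.5 kcal/mol less 0.7 kcal/mol, or 25.8 kcal/mol; the barrier computed in the conductor-like model of acetonitrile is 25.5 kcal/mol, so that 0.3 kcal/mol lies between the two, inside the margin; with nothing taken off the gap would be 1.0 kcal/mol. This step's gas-phase barrier is better taken from ωB97M-V/def2-TZVP, which on the same geometries gives 33.5 kcal/mol.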